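What does swapping the difluoromethyl group on this alkyne for an oxazol-2-yl ring do to the barrier of its cycloaddition with the silyl diazo compound?

Let us begin with what the drawing tells us. Here is the difluoromethyl case: `C[Si](C)(C)[CH:3]=[N+:7]=[N-:6].C[C:9]#[C:8]C(F)F>>C[Si](C)(C)[C@H:3]1[N:7]=[N:6][C:8](C(F)F)=[C:9]1C`. The diazo carbon C3 bears the trimethylsilyl group, and the terminal nitrogen is N6. On the alkyne, C9 bears a methyl group and C8 bears the difluoromethyl group. The other member uses `C[C:9]#[C:8]c1ncco1`, where an oxazol-2-yl ring stands on C8 and the rest of the drawing is unchanged. So the change sits directly on an atom that gains a bond: C3-C9 forms, N6-C8 forms, and a five-membered ring closes.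

The forecaster reasoned that the silyl group on C3 would make the diazo compound give electrons into the alkyne's empty orbital. It reasoned that any group lowering that orbital should lower the barrier. The difluoromethyl group was expected to act through the sigma framework alone. The oxazol-2-yl ring should lower the orbital more effectively through conjugation with the triple bond, and it should also spread out charge on C8. The forecaster concluded that the oxazol-2-yl member would have the lower barrier, and it guessed a definite size for the gap.

The setting, unless another is named: electronic energy, ωB97M-V/def2-TZVP//B3LYP-D3(BJ)/def2-SVP, the gas phase, with a barrier measured from the complex of the two partners. The blind forecast that the oxazol-2-yl member would have the lower barrier does not hold: the barrier in electronic energy above the complex of the two partners at ωB97M-V/def2-TZVP//B3LYP-D3(BJ)/def2-SVP in the gas phase for the difluoromethyl member, 21.7 kcal/mol, is lower than that for the oxazol-2-yl member, 24.3 kcal/mol. On the size of the gap, the blind forecast of 2.0 kcal/mol for the gap by which the oxazol-2-yl member would lie below the other, both barriers taken in electronic energy above the complex of the two partners at ωB97M-V/def2-TZVP//B3LYP-D3(BJ)/def2-SVP in the gas phase, came out 4.6 kcal/mol too large. From one member to the other, the barrier in electronic energy above the complex of the two partners at ωB97M-V/def2-TZVP//B3LYP-D3(BJ)/def2-SVP in the gas phase of the difluoromethyl member lies 2.6 kcal/mol below that of the oxazol-2-yl member. The difluoromethyl member also has a barrier of 20.2 kcal/mol in electronic energy above the complex of the two partners at B3LYP-D3(BJ)/def2-SVP in the gas phase for the difluoromethyl member. The oxazol-2-yl member shows a barrier of 23.0 kcal/mol in electronic energy above the complex of the two partners at B3LYP-D3(BJ)/def2-SVP in the gas phase for the oxazol-2-yl member.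

Now look inside each transition state. By bond order is meant the Wiberg bond order in the IAO basis, by charge the IAO charge, at B3LYP-D3(BJ)/def2-SVP. The transition state is early in both members.

The varied group stands on C8. Take N6-C8 next. N6-C8 at the transition state of the difluoromethyl member, 2.27 Å, is shorter than that bond at the transition state of the oxazol-2-yl member, 2.36 Å. Then take C3-C9, the bond that forms at the carbon bearing the methyl group. C3-C9 at the transition state of the difluoromethyl member, 2.25 Å, is longer than that bond at the transition state of the oxazol-2-yl member, 2.18 Å. On C8 itself the calculation has a charge of -0.14 e on C8 at the transition state of the difluoromethyl member, beside a charge of -0.12 e on C8 at the transition state of the oxazol-2-yl member. The two members are about the same in the charge on C3, the charge on N6 and the charge on C9, all at the transition state.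

At the end of the step, the reaction energy in electronic energy between the minima at the two ends of the path at ωB97M-V/def2-TZVP//B3LYP-D3(BJ)/def2-SVP in the gas phase for the difluoromethyl member, -54.7 kcal/mol, is lower than that for the oxazol-2-yl member, -53.3 kcal/mol.

Which of these distances goes along with the barrier in this pair?

In this pair the lower barrier in electronic energy above the complex of the two partners at ωB97M-V/def2-TZVP//B3LYP-D3(BJ)/def2-SVP in the gas phase goes with the shorter N6-C8 distance at the transition state.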